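The reaction as drawn is `C[N:4]([C:1](C1CC1)=[O:3])[SiH:2](C)C>>C/[N:4]=[C:1](\C1CC1)[O:3][SiH:2](C)C`. Si2-O3 forms. Si2-N4 breaks. As drawn, from left to right, this step is a 1,3-shift of a silyl group from nitrogen to oxygen.

What is the molecule on the left? It is an amide: C1 is the carbonyl carbon, doubly bonded to O3, singly bonded to N4, and bearing a cyclopropyl group. N4 has three neighbours: C1, a methyl group and the silicon atom Si2.

What stands on silicon? Si2 carries two methyl groups and one hydrogen: a dimethylsilyl group.

What is the molecule on the right? It is a silyl imidate, an isomer of the amide. N4-C1 rises to a double bond and C1-O3 drops to a single bond. O3 links C1 to Si2, and N4 has two neighbours, C1 and its methyl group.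

How is the new double bond drawn? The methyl group on N4 stands on the same side as the cyclopropyl group on C1, across from O3.

The two levels differ in how the energy is computed, not in the structures: the geometries are those of B3LYP-D3(BJ)/def2-SVP; each reaction energy is taken between the reactant and the product, each at its lowest located minimum; the comparison is of electronic energies in the gas phase.

The reaction energy of this step is 3.4 kcal/mol at B3LYP/def2-SVP, 4.5 kcal/mol at B3LYP-D3(BJ)/def2-SVP; the shift is +1.1 kcal/mol.

For this class (198 counted steps), the median shift is +1.9 kcal/mol, with eight of ten between +1.0 kcal/mol and +3.6 kcal/mol; this step is among those counted and lies inside that span.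

Given a further step of the class, add 1.9 kcal/mol to the value at B3LYP/def2-SVP, and the result estimates that step's reaction energy at B3LYP-D3(BJ)/def2-SVP, usually to within 1.7 kcal/mol, that span's farthest reach from its median; that margin is on the change of level alone.

On this step: 3.4 kcal/mol plus 1.9 kcal/mol gives 5.3 kcal/mol; the value computed at B3LYP-D3(BJ)/def2-SVP is 4.5 kcal/mol; the difference, 0.8 kcal/mol, is inside the margin.

How often such an estimate holds was counted on some computed cases of the class; for further cases it may hold less often.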